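In `C/[N:2]=[C:6](\c1cccnc1)[O:4][c:5]1ccccc1>>C[N:2]([C:6](c1cccnc1)=[O:4])[c:5]1ccccc1`, C5-N2 forms. In the same step, C5-O4 breaks. The step drawn here, read from left to right, is a Chapman rearrangement. The reactant `C/[N:2]=[C:6](/[O:4][c:5]1ccccc1)c1cccnc1` is an aryl imidate. Its central carbon, C6, carries three substituents: O4 through a single bond, N2 through a double bond, and a pyridine ring attached through the ring carbon meta to the ring nitrogen. N2 bears a methyl group besides its double bond to C6, and that methyl group stands trans to O4 across the double bond, on the side of the pyridine ring. O4 links C6 to C5, the ipso carbon of a phenyl ring. Both rings are six-membered, and neither carries a further substituent. C5 is the only ring atom that takes part in the change: the phenyl group leaves O4 and arrives at N2, so C5 exchanges an oxygen neighbour for a nitrogen neighbour. The two remaining changes lie in the chain between those atoms. O4-C6 rises to a double bond, and C6-N2 drops to a single bond. The methyl group stays on N2 and the pyridine ring stays on C6 throughout; no hydrogen atom changes its place, and no atom enters or leaves, so reactant and product are isomers. The product `C[N:2]([C:6](=[O:4])c1cccnc1)[c:5]1ccccc1` is a tertiary amide: C6 is now a carbonyl carbon, and N2 now bears the methyl group, the phenyl group and C6. On geometries from B3LYP-D3(BJ)/def2-SVP throughout: electronic energies in the gas phase, with barriers from the reactant at its lowest located minimum. +0.2 kcal/mol: by so much this step's barrier moves from B3LYP/def2-SVP, 39.8 kcal/mol, to B3LYP-D3(BJ)/def2-SVP, 40.0 kcal/mol. That move has a median of -0.3 kcal/mol in its class (102 steps computed alike) and runs from -1.2 kcal/mol to +0.2 kcal/mol in eight of ten: this step lies at the upper edge of that span. Between B3LYP/def2-SVP and B3LYP-D3(BJ)/def2-SVP the class's median move is small, -0.3 kcal/mol: on a next step of this class computed alike it is the allowance that counts: 0.9 kcal/mol around the barrier at B3LYP/def2-SVP with the median added, as in eight of ten or more of these steps. On this step itself 39.8 kcal/mol with the median added gives 39.5 kcal/mol, 0.5 kcal/mol from the 40.0 kcal/mol at B3LYP-D3(BJ)/def2-SVP: within that allowance.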